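Draw the two partners and the groups tell you where to look: `CS(=O)(=O)[N:2]=[N+:3]=[N-:1].COB(OC)[C:9]#[CH:6]>>COB(OC)[c:9]1[n:2](S(C)(=O)=O)[n:3][n:1][cH:6]1`. On the azide side, the methanesulfonyl group sits on N2, and the far end of the azide is N1. On the alkyne side, C6 carries only a hydrogen, while C9 carries the dimethoxyboryl group, with boron joined straight to the alkyne carbon and two methoxy groups on boron. N2-C9 forms and N1-C6 forms, so the sulfonyl group and the group on C9 end up on neighbouring ring atoms. The one change is on C9 itself, an atom that takes on a new bond: silicon with three methyl groups stands in place of boron with its two methoxy groups, as in `CS(=O)(=O)[N:2]=[N+:3]=[N-:1].C[Si](C)(C)[C:9]#[CH:6]>>C[Si](C)(C)[c:9]1[n:2](S(C)(=O)=O)[n:3][n:1][cH:6]1`. The azide stays as it was, and so does the hydrogen on C6.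

From these structures the forecaster reasoned that the empty orbital on boron would conjugate with the alkyne and leave C6 open to attack by N1. It thought that silicon would polarize the alkyne only weakly and give N1 no preferred carbon. It reasoned that the three methyl groups on silicon would sit beside the sulfonyl group on N2 and add to the work of closing N2-C9. The forecaster concluded that the dimethoxyboryl member would have the lower barrier, with a clear gap between the two.

What follows is electronic energy at ωB97M-V/def2-TZVP on geometries from B3LYP-D3(BJ)/def2-SVP in the gas phase, with each barrier counted from the separated molecules, wherever nothing else is named. The blind forecast that the dimethoxyboryl member would have the lower barrier holds: the barrier in electronic energy above the separated molecules at ωB97M-V/def2-TZVP//B3LYP-D3(BJ)/def2-SVP in the gas phase for the dimethoxyboryl member, 15.6 kcal/mol, is lower than that for the trimethylsilyl member, 17.3 kcal/mol. On the size of the difference, the blind forecast of 3.0 kcal/mol for the gap by which the dimethoxyboryl member would lie below the other, both barriers taken in electronic energy above the separated molecules at ωB97M-V/def2-TZVP//B3LYP-D3(BJ)/def2-SVP in the gas phase, came out 1.3 kcal/mol too large, which counts as a hit. With silicon in place of boron on C9, the barrier in electronic energy above the separated molecules at ωB97M-V/def2-TZVP//B3LYP-D3(BJ)/def2-SVP in the gas phase of the trimethylsilyl member lies 1.7 kcal/mol above that of the dimethoxyboryl member. Alongside that pair, the barrier in electronic energy above the separated molecules at B3LYP-D3(BJ)/def2-SVP in the gas phase for the dimethoxyboryl member, 6.7 kcal/mol, is lower than that for the trimethylsilyl member, 8.1 kcal/mol.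

Now the transition states, and with them the bond that forms at the carbon carrying the changed group. N2-C9 at the transition state of the trimethylsilyl member, 2.37 Å, is longer than that bond at the transition state of the dimethoxyboryl member, 2.29 Å. The other forming bond, N1-C6, sits at the carbon with the hydrogen, and each member can be read on its own for the two distances. Within the dimethoxyboryl member, N1-C6 at the transition state of the dimethoxyboryl member, 2.02 Å, is shorter than N2-C9, 2.29 Å. In the trimethylsilyl member, N2-C9 at the transition state of the trimethylsilyl member, 2.37 Å, is longer than N1-C6, 1.99 Å.

To go beyond distances, a word on terms: by bond order is meant the Wiberg bond order in the IAO basis, at B3LYP-D3(BJ)/def2-SVP. The two members are about the same in the N1-C6 distance, the share of its change in bond order that N2-C9 has made and the share of its change in bond order that N1-C6 has made, all at the transition state. For where the reaction stands along the path, the transition state is early in both members. The step ends at the ring product, and the reaction energy in electronic energy between the separate, relaxed molecules of the two sides at ωB97M-V/def2-TZVP//B3LYP-D3(BJ)/def2-SVP in the gas phase for the dimethoxyboryl member, -63.7 kcal/mol, is lower than that for the trimethylsilyl member, -62.5 kcal/mol.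

Does the N2-C9 distance at the transition state go with the barrier in this pair?

In this pair the lower barrier in electronic energy above the separated molecules at ωB97M-V/def2-TZVP//B3LYP-D3(BJ)/def2-SVP in the gas phase goes with the shorter N2-C9 distance at the transition state.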